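In `N#CC/C=[C:2]1/[CH2:7][C:9](=O)[O:3]1>>N#CCC=[C:2]=[CH2:7].O=[C:9]=[O:3]` the bonds at issue are C7-C9 and O3-C2, which break, and C7-C2 and C9-O3, which each rise to a double bond. The step drawn here, read from left to right, is a loss of carbon dioxide from a 4-alkylidene beta-lactone to an allene. The reactant `N#CC/C=[C:2]1/[CH2:7][C:9](=O)[O:3]1` contains a four-membered ring of C2, C7, C9 and O3. C9 is the carbonyl carbon of the lactone: it carries an exocyclic oxygen by a double bond and is joined by single bonds to the ring oxygen O3 and to C7. C7 is a ring methylene carbon with two hydrogens, bonded to C2 and C9. O3 links C9 to C2, so the ring contains the ester group. C2 bears no hydrogen: it has single bonds to C7 and O3 and an exocyclic double bond to a methine carbon. That methine carbon carries a methylene group that ends in the cyano group. Neither the cyano group nor the methylene group attached to it appears among the bonds that change. C7-C9 and O3-C2 are opposite edges of the ring, so their cleavage divides it into two fragments, one holding C2 and C7 and the other C9 and O3. No bond forms between atoms that were not already joined. The products are the allene `[CH2:7]=[C:2]=CCC#N`, in which C2 bears double bonds to C7 and to the methine carbon and C7 is a terminal methylene carbon, and carbon dioxide `O=[C:9]=[O:3]`, in which C9 bears double bonds to O3 and to the former carbonyl oxygen.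
The geometries come from B3LYP-D3(BJ)/def2-SVP; the barriers, electronic energies in the gas phase, count from the reactant at its lowest located minimum. This step's barrier is 47.6 kcal/mol at B3LYP-D3(BJ)/def2-SVP and 44.2 kcal/mol at B3LYP-D3(BJ)/def2-TZVP: it moves by -3.4 kcal/mol. Among the 39 steps of its class computed alike the median move is -3.7 kcal/mol; between -4.1 kcal/mol and -3.1 kcal/mol lie eight of ten: this step lies inside that span. In eight of ten or more of these steps the class's median, added to the barrier at B3LYP-D3(BJ)/def2-SVP, gave the barrier at B3LYP-D3(BJ)/def2-TZVP to within 0.6 kcal/mol: on a next step of the class computed alike allow for that much. On this step itself 47.6 kcal/mol with the median added gives 43.9 kcal/mol, 0.3 kcal/mol from the 44.2 kcal/mol at B3LYP-D3(BJ)/def2-TZVP: within that allowance; taken as it is, the barrier at B3LYP-D3(BJ)/def2-SVP misses that at B3LYP-D3(BJ)/def2-TZVP by 3.4 kcal/mol; this step is one of the 39 steps counted. On the same geometries the more reliable ωB97M-V/def2-TZVP gives this step a barrier of 51.5 kcal/mol.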